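On the ketene side, `O=[C:2]=[CH:8]Cl`: a chlorine and a hydrogen sit on the end carbon C8, and the central carbon C2 bears the ketene oxygen and nothing else besides C8. On the aldehyde side, `C1COC(C[CH:9]=[O:4])O1`: C9 is the formyl carbon, O4 is its oxygen, and C9 carries one hydrogen and a methylene group. That methylene carbon has no label. It bears two hydrogens and no heteroatom, and it links C9 to the acetal carbon of a dioxolane. The dioxolane is a five-membered ring with two oxygens, both bound to the acetal carbon, and a two-carbon bridge between them.

The whole change as drawn is `O=[C:2]=[CH:8]Cl.C1COC(C[CH:9]=[O:4])O1>>O=[C:2]1[C@H:8](Cl)[C@H:9](CC2OCCO2)[O:4]1`. C8-C9 forms between the end carbon of the ketene and the formyl carbon. C2-O4 forms between the central ketene carbon and the formyl oxygen. In the same step, C8-C2 drops to a single bond, and C9-O4 drops to a single bond. So two bonds form, and the two old double bonds survive as single bonds.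

The product is `O=[C:2]1[O:4][C@@H:9](CC2OCCO2)[C@H:8]1Cl`, a lactone whose core is a four-membered ring of three carbons and one oxygen. Going round that ring, the atoms run C2, C8, C9, O4 and back to C2. C2 keeps its outer oxygen and is now the lactone carbonyl carbon. C8 keeps the chlorine and its hydrogen. C9 keeps its hydrogen and the methylene group, and the dioxolane hangs from that methylene group, with none of its own bonds changed. O4 is now the ring oxygen, bound to C2 and C9. The chlorine and the dioxolane-bearing side chain therefore sit on neighbouring ring carbons, and C8 and C9 are both drawn as stereocentres in the product.

For this reaction's class there is a card, counted over 33 reactions that we computed ourselves; as drawn, each is a [2+2] cycloaddition of a ketene with a carbonyl compound to a beta-lactone, and each has a path that joins its two ends; all of them pair a monosubstituted ketene with an aliphatic aldehyde, come from parent structures in which the group on the ketene's end carbon and the group on the methylene carbon beside the formyl group are varied, pair no halogen on the ketene's end carbon with a group bound through O, N, S or Se on that methylene carbon, and have 12 to 15 non-hydrogen atoms in all; the card was counted without this reaction, of which the same holds. The level is ωB97M-V/def2-TZVP//B3LYP-D3(BJ)/def2-SVP in the gas phase, the energies are electronic, and a barrier counts from the separated molecules. The card's barriers have a median of 19.9 kcal/mol, which is the card's estimate for this reaction; eight of ten lie between 12.9 kcal/mol and 23.4 kcal/mol. Tried on its own members, each left out in turn, the median of the others misses the calculated barrier by 4.0 kcal/mol on the mean; 30% of these estimates lie within two kcal/mol. Calculated, this reaction's barrier is 18.5 kcal/mol. This barrier lies inside the span in which eight of ten of the card's barriers lie. The estimate missed by 1.4 kcal/mol, too high; that is smaller than the card's mean error of 4.0 kcal/mol. At the saddle point, for C8-C9 the card's middle eight tenths run from 2.22 Å to 2.47 Å; the median of all, 2.37 Å, is the estimate; the calculated length, 2.38 Å, lies 0.01 Å from it; for C2-O4 the card's middle eight tenths run from 1.67 Å to 1.90 Å; the median of all, 1.75 Å, is the estimate; the calculated length, 1.76 Å, lies 0.01 Å from it. C8-C9 is the longer of the two forming bonds in the card's estimate and in the calculation alike. The saddle point is early, judged by how far the bond changes have come.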